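`CC1=[N:7][CH2:1][CH2:8]O1>>CC(O[CH3:8])=[N+:7]=[CH-:1]` is the first reaction and `O[c:3]1[c:2](O)[c:10](O)[nH][cH:5]1>>O[C:3]1=[C:2](O)[C@:10]2(O)N[C@H:5]12` is the second reaction. Each one starts from a single ring molecule and rearranges it without help from anything else.

Starting with the first reaction. What goes in is an oxazoline: a five-membered ring with one oxygen and one nitrogen in it. The nitrogen is N7. The ring carbon between the two heteroatoms carries a methyl group and is double-bonded to N7. The other two ring members are methylene groups. C1 is bonded to N7, C8 is bonded to the oxygen, and C1 and C8 are bonded to each other. H1 is one of the two hydrogens on C1. Hydrogen tally for the reactant: three on the methyl group and two on each methylene group, which makes seven bonds to hydrogen, all of them to carbon.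

Now the changes. One bond forms, two break, and one changes its order. C1-H1 breaks and C8-H1 forms: H1 goes from one methylene carbon to the neighbouring one. C1-C8 breaks, and with it the ring opens. N7-C1 rises to a double bond. The product is an open chain. C8 now holds three hydrogens and is the methyl part of a methoxy group. The carbon that bears this methoxy group keeps its own methyl group and its double bond to N7. N7 is double-bonded on both sides and is drawn with a formal positive charge. C1 is the chain end, with one hydrogen and a formal negative charge. New at the end: a methoxy group, a cumulated carbon-nitrogen-carbon unit, a pair of formal charges. Gone: the ring and both methylene groups.

The level is ωB97M-V/def2-TZVP on geometries from B3LYP-D3(BJ)/def2-SVP in the gas phase throughout; each barrier is counted from the minimum at the reactant end of the path. A frequency calculation at B3LYP-D3(BJ)/def2-SVP gives the zero-point and thermal terms; the temperature is 298.15 K. The first reaction's barrier in kcal/mol: electronic energy 86.6; with zero-point energy 81.1; enthalpy 81.3; free energy (harmonic, 1 atm) 81.3; free energy (low modes after Grimme, 1 M) 81.2.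

Now the second reaction. What goes in is a pyrrole with three hydroxyl groups: a five-membered ring of four carbons and one nitrogen, and the nitrogen bears a hydrogen. Going round from the nitrogen: C10 with a hydroxyl group, C2 with a hydroxyl group, C3 with a hydroxyl group, then C5 with the one carbon-bound hydrogen, and back to the nitrogen. C10 and C5 are the two carbons bonded to the nitrogen, and in the reactant they are unconnected to each other. Hydrogen tally: three oxygen-hydrogen bonds, one nitrogen-hydrogen bond, one carbon-hydrogen bond, five bonds to hydrogen.

One bond forms and none breaks. C10-C5 forms, from one side of the nitrogen to the other. The remaining changes are changes of bond order among the carbons: C10-C2 drops to a single bond, C2-C3 rises to a double bond, C3-C5 drops to a single bond. The product is bicyclic. The new bond divides the five-membered ring into a three-membered ring that holds the nitrogen and a four-membered ring made of carbon alone. C10 and C5 belong to both rings and are drawn as stereocentres. The one double bond of the product lies between C2 and C3, each still with its hydroxyl group. All three hydroxyl groups, the nitrogen-hydrogen bond and the hydrogen on C5 are where they were at the start.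

The second reaction's barrier in kcal/mol: electronic energy 84.5; with zero-point energy 82.7; enthalpy 82.3; free energy (harmonic, 1 atm) 82.6; free energy (low modes after Grimme, 1 M) 82.8. From 1 atm to 1 M neither free-energy barrier moves: in each reaction one species becomes one saddle point. The low modes' treatment after Grimme moves the first reaction's barrier by about -0.2 and the second's by about +0.2 kcal/mol in the last step, apart from the standard state.

Side by side, from the drawings alone. Alike: a five-membered ring with one nitrogen goes in, a carbon bonded to this nitrogen is among the reacting atoms, and nothing leaves the molecule. Unlike: the first reaction opens its ring to a chain, while the second reaction closes a bond inside its ring and ends with two fused rings. The first reaction has its oxygen in the ring and ends with formal charges; the second reaction has its oxygens in hydroxyl groups and is drawn neutral at every atom on both sides. Read off the drawings, in the first reaction a hydrogen is among the atoms whose bonds form or break, in the second reaction none is; both start from one molecule and end as one.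

Putting the oxazoline opening next to the pyrrole closure, the calculation finds that in electronic energy the first reaction's barrier is the higher by 2.1 kcal/mol; in free energy (low modes after Grimme, 1 M) the second reaction's is, by 1.6 kcal/mol: the order has turned round. One drawing moves a hydrogen and the other leaves them all in place; computed, adding zero-point energy moves the first reaction's barrier by -5.5 and the second reaction's by -1.8 kcal/mol: the first reaction's step is the lower by 3.7 kcal/mol. Counted off the reactant drawings, the bonds to hydrogen are seven and five, and above 2,500 cm-1 the first reaction has seven modes in the reactant and six at the saddle point, the second five and five; in both the first count equals the number of bonds to hydrogen atoms. C1-H1 is the bond to hydrogen that breaks, and in the computed split the modes above 2,500 cm-1 move the first reaction's barrier by -4.4 and the second's by -0.8 kcal/mol: the first reaction's part is the lower by 3.6 kcal/mol; all other modes together move the first's by -1.1 and the second's by -1.0 kcal/mol. Looking beyond these two molecules, as in 79 of 100 pairs of this kind, the reaction with a hydrogen among the atoms whose bonds form or break has the lower zero-point step. The modes above 2,500 cm-1 are the stretches of the bonds to hydrogen; in the first reaction the one such bond that breaks has no stretch of that kind at the saddle point: it has become the motion over the barrier, which carries no zero-point energy: so the first reaction's barrier with zero-point energy falls. For the carbon-to-carbon hydrogen shift of the oxazoline, -5.5 kcal/mol is the first reaction's zero-point step; the 830 reactions from one molecule, where a hydrogen goes from carbon to carbon, have a median of -3.7, with the first tenth at -5.2 and the last at -2.7 kcal/mol: it lies below the first. The ring closure of the pyrrole keeps every hydrogen on its atom, and -1.8 kcal/mol is the second reaction's zero-point step; the 5,257 reactions from one molecule with no hydrogen among the atoms whose bonds form or break have a median of -1.9, with the first tenth at -3.3 and the last at -0.8 kcal/mol: it lies between the two tenths.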